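The question is which bonds change in `c1c(OC)c(c(cc1)C(/C=C/N1[C@@H]2C[C@@H](N(C2)c2nccc(NC[C:4]#[CH:9])n2)C1)=O)O.c1(ccc(C[N:3]=[N+:6]=[N-:7])cc1)F>>C(c1c(O)c(ccc1)OC)(/C=C/N1[C@H]2CN([C@@H](C1)C2)c1nc(NC[c:4]2[n:7][n:6][n:3](Cc3ccc(cc3)F)[cH:9]2)ccn1)=O`, what the transition state looks like and how high its barrier is.

On the alkyne of the substrate, C9 is the terminal carbon and bears one hydrogen, and C4 bears the methylene group that joins it to the secondary amine on the pyrimidine ring. On the fluorobenzyl azide, N3 bears the benzylic methylene group, N6 is the central nitrogen with the formal positive charge, and N7 is the terminal nitrogen with the formal negative charge. This is a cycloaddition of an azide to a terminal alkyne that gives the 1,4-triazole. C9-N3 and C4-N7 form, so C4, C9, N3, N6 and N7 close a ring. In the product, C9 bears the hydrogen and is bonded to N3, which keeps the fluorobenzyl group, and C4 is bonded to N7 and keeps the methylene group. The triazole ring of the product holds three nitrogen atoms and two carbon atoms. Behind the coordinates and energies stands a neural network potential named OrbMol v2. The potential stands in for ωB97M-V/def2-TZVPD. A small network trained on similar steps at the potential's target DFT level corrected both geometries and energies.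

How far apart are the atoms of the new bonds at the transition state? The optimised structure has 2.13 Å for C9-N3 and 2.16 Å for C4-N7 at the saddle point. The product has C9-N3 of length 1.35 Å at the path's product end and C4-N7 measuring 1.36 Å in the path's last minimum.

How high is the step? Energies are gas-phase electronic energy, measured from the complex of the two partners. The step faces an activation barrier of 32.2 kcal/mol. Only one starting arrangement and conformer of the partners was followed.

And where does the step finish? Its energy balance is a -64.2 kcal/mol reaction energy between the two end minima.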